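Start with what is drawn, you can read a lot from it: `CCC[CH2:5][OH:4].C1CC1[N:7]=[CH2:1]>>CCC[CH:5]=[O:4].C1CC1[NH:7][CH3:1]`. What sits on the reacting atoms? On the left, C5 carries a propyl chain, two hydrogens, one of them H5, and O4 with its hydrogen H4. In the other molecule, N7 carries a cyclopropyl ring, a ring of three carbons, and C1 is a methylene end. Now you can say which bonds change. H5-C1 forms and H4-N7 forms; H5-C5 breaks and O4-H4 breaks. On the right, C5-O4 gains double-bond character and C1-N7 drops to a single bond.

As drawn, from left to right, this step is an uncatalysed transfer of two hydrogens from an alcohol to an imine.

Where do the structures come from? The saddle point and the minima on both sides were optimised at B3LYP-D3(BJ)/def2-SVP, and every other level you meet today is a single point on those geometries. The setting, unless another is named: electronic energy, B3LYP-D3(BJ)/def2-SVP, the gas phase, with a barrier measured from the separated molecules.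

So keep three questions open. What does each other level do to the barrier? How high is the barrier at each level? And what does the reaction energy come to at each?

Take the shifts now. Begin with the one level that keeps the basis set of the geometry: from B3LYP-D3(BJ)/def2-SVP to PBE0-D3(BJ)/def2-SVP//B3LYP-D3(BJ)/def2-SVP the barrier, counted from the separated molecules, falls by 1.8 kcal/mol; both barriers are in electronic energy in the gas phase. Then come three levels on a new basis set. With the one from the Minnesota family, from B3LYP-D3(BJ)/def2-SVP to M06-2X/def2-TZVP//B3LYP-D3(BJ)/def2-SVP the barrier, counted from the separated molecules, rises by 10.5 kcal/mol; both barriers are in electronic energy in the gas phase. Next, from B3LYP-D3(BJ)/def2-SVP to ωB97X-D/def2-TZVP//B3LYP-D3(BJ)/def2-SVP the barrier, counted from the separated molecules, rises by 8.0 kcal/mol; both barriers are in electronic energy in the gas phase. Finally, from B3LYP-D3(BJ)/def2-SVP to ωB97M-V/def2-TZVP//B3LYP-D3(BJ)/def2-SVP the barrier, counted from the separated molecules, rises by 10.4 kcal/mol; both barriers are in electronic energy in the gas phase.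

What are the barriers themselves? For the geometry's own level, the calculation gives a barrier of 19.2 kcal/mol above the separated molecules, in electronic energy at B3LYP-D3(BJ)/def2-SVP in the gas phase. Keep the order you just used. You then have a barrier of 17.4 kcal/mol above the separated molecules, in electronic energy at PBE0-D3(BJ)/def2-SVP//B3LYP-D3(BJ)/def2-SVP in the gas phase. Moving on to the new basis set, you meet a barrier of 29.7 kcal/mol above the separated molecules, in electronic energy at M06-2X/def2-TZVP//B3LYP-D3(BJ)/def2-SVP in the gas phase. The next entry is a barrier of 27.2 kcal/mol above the separated molecules, in electronic energy at ωB97X-D/def2-TZVP//B3LYP-D3(BJ)/def2-SVP in the gas phase. The row closes with a barrier of 29.6 kcal/mol above the separated molecules, in electronic energy at ωB97M-V/def2-TZVP//B3LYP-D3(BJ)/def2-SVP in the gas phase.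

Now the third question, which compares the starting pair with the aldehyde `CCCC=O` and the amine `CNC1CC1`. Again from the geometry's own level, you find a reaction energy of -9.2 kcal/mol between the separate, relaxed molecules of the two sides, in electronic energy at B3LYP-D3(BJ)/def2-SVP in the gas phase. In the same order, there is a reaction energy of -10.0 kcal/mol between the separate, relaxed molecules of the two sides, in electronic energy at PBE0-D3(BJ)/def2-SVP//B3LYP-D3(BJ)/def2-SVP in the gas phase. After it stands a reaction energy of -7.0 kcal/mol between the separate, relaxed molecules of the two sides, in electronic energy at M06-2X/def2-TZVP//B3LYP-D3(BJ)/def2-SVP in the gas phase. Then you read a reaction energy of -9.2 kcal/mol between the separate, relaxed molecules of the two sides, in electronic energy at ωB97X-D/def2-TZVP//B3LYP-D3(BJ)/def2-SVP in the gas phase. The row ends with a reaction energy of -8.4 kcal/mol between the separate, relaxed molecules of the two sides, in electronic energy at ωB97M-V/def2-TZVP//B3LYP-D3(BJ)/def2-SVP in the gas phase.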